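`C[CH:7]=[N+:1]=[N-:5].NC(=O)[CH:6]=[CH2:9]`

The bonds change within a ring of five atoms, C7, N1, N5, C9 and C6, which the two reactants build between them. Three of these atoms come from `C[CH:7]=[N+:1]=[N-:5]`, in which C7 carries a methyl group and the chain runs on through N1 to the terminal N5. The other two come from `NC(=O)[CH:6]=[CH2:9]`, whose C6 carries the amide group and whose C9 is a methylene end. Two new bonds are drawn in the product `C[C@H:7]1[N:1]=[N:5][CH2:9][C@H:6]1C(N)=O`: C7-C6 forms, and N5-C9 forms. The C7-N1 bond drops to a single bond, and so does C6-C9. The product ring holds the methyl group and the amide group on neighbouring carbon atoms.

How high is the saddle point of this ring closure, and from which starting point is the height counted? A convention is needed to begin with: unless something else is named, an energy here is an electronic energy at ωB97M-V/def2-TZVP on geometries from B3LYP-D3(BJ)/def2-SVP in the gas phase, and a barrier is counted from the separated molecules. Under that convention the computed structures yield a barrier in electronic energy above the separated molecules at ωB97M-V/def2-TZVP//B3LYP-D3(BJ)/def2-SVP in the gas phase that comes to 10.1 kcal/mol.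

The two reactants can also meet in a complex on the way to the saddle point, and this complex is a second starting point of the count. From there the same saddle point stands at a barrier in electronic energy above the complex of the two partners at ωB97M-V/def2-TZVP//B3LYP-D3(BJ)/def2-SVP in the gas phase that comes to 14.9 kcal/mol. Both numbers describe one and the same saddle point.

What do other levels give on the same geometries? Set side by side, on the geometries optimised at B3LYP-D3(BJ)/def2-SVP, the saddle point's and those of the minima on both sides, the barrier in electronic energy above the separated molecules in the gas phase comes to 6.6 kcal/mol at B3LYP-D3(BJ)/def2-SVP, 5.4 kcal/mol at B3LYP-D3(BJ)/6-31G(d), 5.7 kcal/mol at PBE0-D3(BJ)/def2-SVP, 9.7 kcal/mol at ωB97X-D/def2-SVP and 10.1 kcal/mol at ωB97M-V/def2-TZVP. Against the geometry's own level each shift can be stated separately. To begin, going from B3LYP-D3(BJ)/def2-SVP to B3LYP-D3(BJ)/6-31G(d)//B3LYP-D3(BJ)/def2-SVP, in electronic energy in the gas phase, lowers the barrier, counted from the separated molecules, by 1.2 kcal/mol. Next, going from B3LYP-D3(BJ)/def2-SVP to PBE0-D3(BJ)/def2-SVP//B3LYP-D3(BJ)/def2-SVP, in electronic energy in the gas phase, moves the barrier, counted from the separated molecules, by 0.9 kcal/mol, which counts as about the same. For the third of these, going from B3LYP-D3(BJ)/def2-SVP to ωB97X-D/def2-SVP//B3LYP-D3(BJ)/def2-SVP, in electronic energy in the gas phase, raises the barrier, counted from the separated molecules, by 3.2 kcal/mol.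

What does a continuum around the molecules do to the height? In the calculation, going from the gas phase to a conductor-like polarizable continuum model of toluene at B3LYP-D3(BJ)/def2-SVP, in electronic energy, moves the barrier, counted from the separated molecules, by 0.8 kcal/mol, which counts as about the same. With the other model of the same solvent, going from the gas phase to the SMD (solvation model based on density) continuum model of toluene at B3LYP-D3(BJ)/def2-SVP, in electronic energy, moves the barrier, counted from the separated molecules, by 0.5 kcal/mol, which counts as about the same. For the second solvent, going from the gas phase to a conductor-like polarizable continuum model of acetonitrile at B3LYP-D3(BJ)/def2-SVP, in electronic energy, raises the barrier, counted from the separated molecules, by 1.6 kcal/mol. Finally, going from the gas phase to the SMD (solvation model based on density) continuum model of acetonitrile at B3LYP-D3(BJ)/def2-SVP, in electronic energy, moves the barrier, counted from the separated molecules, by 0.9 kcal/mol, which counts as about the same.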